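The question is what each further level of theory does to the barrier of the step below, on one set of optimised geometries.

The reaction as drawn is `CC(C)/[CH:4]=[S+:6]/[O-:7].C/[CH:8]=[CH:2]\c1ccoc1>>CC(C)[C@@H:4]1[S:6][O:7][C@@H:8](C)[C@H:2]1c1ccoc1`. In `CC(C)/[CH:4]=[S+:6]/[O-:7]`, C4 carries an isopropyl group and one hydrogen and is double-bonded to S6. S6 bears the positive formal charge and is bonded to O7, which bears the negative one. In `C/[CH:8]=[CH:2]\c1ccoc1`, C8 carries a methyl group and one hydrogen, and C2 carries a furan ring and one hydrogen. Going to the product, C4-C2 forms, O7-C8 forms, C4-S6 drops to a single bond and C2-C8 drops to a single bond. S6 and O7 stay bonded, so C4, S6, O7, C8 and C2 make up a ring of five atoms in the product. As drawn, from left to right, this step is a 1,3-dipolar cycloaddition of a sulfine (a thiocarbonyl oxide) to an alkene.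

At the saddle point the reacting atoms form a ring of five atoms, and this transition state is exo, with the methyl group as the reference group. The saddle point and the minima on both sides were optimised at B3LYP-D3(BJ)/def2-SVP, and every other level here is a single point on those geometries. What does PBE0-D3(BJ)/def2-SVP do to the barrier? What does PBE0-D3(BJ)/def2-TZVP do? And what does ωB97X-D/def2-TZVP do?

Unless something else is named, an energy here is an electronic energy at B3LYP-D3(BJ)/def2-SVP in the gas phase, and a barrier is counted from the separated molecules.

The shifts come before the barriers. The opening single point keeps the basis set of the optimisation and changes the functional. Set against B3LYP-D3(BJ)/def2-SVP, PBE0-D3(BJ)/def2-SVP//B3LYP-D3(BJ)/def2-SVP moves the barrier, counted from the separated molecules, by 0.3 kcal/mol, which counts as about the same, both in electronic energy in the gas phase. A change of basis set comes next. Set against B3LYP-D3(BJ)/def2-SVP, PBE0-D3(BJ)/def2-TZVP//B3LYP-D3(BJ)/def2-SVP raises the barrier, counted from the separated molecules, by 8.2 kcal/mol, both in electronic energy in the gas phase. The closing single point keeps that basis set and changes the functional. Set against B3LYP-D3(BJ)/def2-SVP, ωB97X-D/def2-TZVP//B3LYP-D3(BJ)/def2-SVP raises the barrier, counted from the separated molecules, by 14.1 kcal/mol, both in electronic energy in the gas phase.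

How high is the barrier itself at each level? In the calculation, with the saddle point and the minima on both sides kept as optimised at B3LYP-D3(BJ)/def2-SVP, the barrier in electronic energy above the separated molecules in the gas phase comes to 7.2 kcal/mol at B3LYP-D3(BJ)/def2-SVP, 6.9 kcal/mol at PBE0-D3(BJ)/def2-SVP, 15.3 kcal/mol at PBE0-D3(BJ)/def2-TZVP and 21.3 kcal/mol at ωB97X-D/def2-TZVP.

What energy does the whole step carry at each of these levels? The calculation gives a -44.0 kcal/mol reaction energy in electronic energy between the separate, relaxed molecules of the two sides at B3LYP-D3(BJ)/def2-SVP in the gas phase. Next comes a -51.4 kcal/mol reaction energy in electronic energy between the separate, relaxed molecules of the two sides at PBE0-D3(BJ)/def2-SVP//B3LYP-D3(BJ)/def2-SVP in the gas phase. The change of basis set stands at a -34.6 kcal/mol reaction energy in electronic energy between the separate, relaxed molecules of the two sides at PBE0-D3(BJ)/def2-TZVP//B3LYP-D3(BJ)/def2-SVP in the gas phase. The closing single point comes out at a -32.0 kcal/mol reaction energy in electronic energy between the separate, relaxed molecules of the two sides at ωB97X-D/def2-TZVP//B3LYP-D3(BJ)/def2-SVP in the gas phase.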